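`C[CH:6]=[C:7]=O.Fc1ccc([CH:3]=[O:4])cc1`

C6 carries a methyl group and a hydrogen and is doubly bonded to C7, the central carbon of the ketene `C[CH:6]=[C:7]=O`. C3 carries a hydrogen and the para-fluorophenyl ring and is doubly bonded to O4 in the aldehyde `[O:4]=[CH:3]c1ccc(F)cc1`. The new bonds C6-C3 and C7-O4 form in the same step. C6-C7 drops to a single bond and C3-O4 drops to a single bond. The product `C[C@@H]1C(=O)O[C@@H]1c1ccc(F)cc1` holds a four-membered ring.

What should this step cost? The barrier should be that of an uncatalysed addition of a ketene to a carbonyl, since no Lewis acid was there to activate the aldehyde.

What should it release? The forecaster reasoned that two pi bonds would give way to two new single bonds, which should release energy. The forecaster expected the four-membered ring to take back a large part of that gain.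

How high is the barrier? Barriers are counted from the separated molecules; unless something else is named they are given in electronic energy, in the gas phase, at ωB97M-V/def2-TZVP//B3LYP-D3(BJ)/def2-SVP. The calculation gives a 24.5 kcal/mol barrier in electronic energy above the separated molecules at ωB97M-V/def2-TZVP//B3LYP-D3(BJ)/def2-SVP in the gas phase. The blind forecast of 29.0 kcal/mol for the barrier in electronic energy above the separated molecules at ωB97M-V/def2-TZVP//B3LYP-D3(BJ)/def2-SVP in the gas phase came out 4.5 kcal/mol too high.

And the balance of the step? Here the calculation finds a reaction energy of -31.0 kcal/mol in electronic energy between the separate, relaxed molecules of the two sides at ωB97M-V/def2-TZVP//B3LYP-D3(BJ)/def2-SVP in the gas phase. The blind forecast of -21.0 kcal/mol for the reaction energy in electronic energy between the separate, relaxed molecules of the two sides at ωB97M-V/def2-TZVP//B3LYP-D3(BJ)/def2-SVP in the gas phase came out 10.0 kcal/mol too high.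

From where is the barrier counted? Another starting point gives the same saddle point a 28.4 kcal/mol barrier in electronic energy above the complex of the two partners at ωB97M-V/def2-TZVP//B3LYP-D3(BJ)/def2-SVP in the gas phase.

How far apart do the two zeros lie? Counted from the complex of the two partners the barrier in electronic energy at B3LYP-D3(BJ)/def2-SVP in the gas phase is 5.4 kcal/mol higher than counted from the separated molecules. Keep basis-set superposition in mind: with a double-zeta basis, partners that sit close use each other's basis functions, so the complex and the saddle point both come out a few kcal/mol too low relative to the separated molecules.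

What does the choice of method do to the same saddle point? Keeping the structures of the saddle point and of the minima on both sides as B3LYP-D3(BJ)/def2-SVP gave them, the barrier in electronic energy above the separated molecules in the gas phase is 18.5 kcal/mol at B3LYP-D3(BJ)/def2-SVP, 21.6 kcal/mol at B3LYP-D3(BJ)/def2-TZVP, 21.8 kcal/mol at M06-2X/6-31G(d), 26.1 kcal/mol at ωB97X-D/def2-TZVP and 24.5 kcal/mol at ωB97M-V/def2-TZVP. With the basis alone changed, going from B3LYP-D3(BJ)/def2-SVP to B3LYP-D3(BJ)/def2-TZVP//B3LYP-D3(BJ)/def2-SVP, in electronic energy in the gas phase, raises the barrier, counted from the separated molecules, by 3.2 kcal/mol. With functional and basis both changed, going from B3LYP-D3(BJ)/def2-SVP to M06-2X/6-31G(d)//B3LYP-D3(BJ)/def2-SVP, in electronic energy in the gas phase, raises the barrier, counted from the separated molecules, by 3.3 kcal/mol, and going from B3LYP-D3(BJ)/def2-SVP to ωB97X-D/def2-TZVP//B3LYP-D3(BJ)/def2-SVP, in electronic energy in the gas phase, raises the barrier, counted from the separated molecules, by 7.6 kcal/mol.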